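`C[C:9](Br)=[CH2:4].Fc1cc(F)cc([C:8](=[O:7])[O:2][OH:5])c1`

Start with what sits where. The double bond runs between C9 and C4: C9 carries a methyl group and a bromine, and C4 is a bare methylene end. In the peracid, C8 holds the carbonyl oxygen O7 and the peroxide chain from O2 to O5, with H5 on O5. C8 also sits on a benzene ring with two fluorines.

The reaction as drawn is `C[C:9](Br)=[CH2:4].Fc1cc(F)cc([C:8](=[O:7])[O:2][OH:5])c1>>C[C@:9]1(Br)[CH2:4][O:5]1.Fc1cc(F)cc([C:8]([OH:7])=[O:2])c1`.

The step drawn here, read from left to right, is an epoxidation of an alkene by a peracid (the Prilezhaev reaction).

Reading both sides, the peracid hands O5 to the alkene: C4-O5 and C9-O5 form, O5-O2 and O5-H5 break, and H5-O7 forms.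

The forecaster reasoned that the methyl group on C9 would push electrons into the double bond, but it thought the bromine on the same carbon would pull them away from the attacking oxygen. It expected this poorer alkene to raise the barrier. The forecaster reasoned that the two fluorines would make the peracid more electrophilic and that this would lower the barrier somewhat. It expected the net barrier to sit somewhat above that of an electron-rich alkene. The forecaster reasoned that the weak oxygen-oxygen bond and the alkene pi bond would be traded for two carbon-oxygen single bonds and a strong acid carbonyl. It expected a strongly exothermic step, and it thought the bromine would not change this much.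

Now for the calculation. Here the level is ωB97M-V/def2-TZVP//B3LYP-D3(BJ)/def2-SVP in the gas phase, energies are told in electronic energy and a barrier is measured from the separated molecules, save where something else is named. The climb to the saddle point comes out as a barrier of 24.4 kcal/mol at ωB97M-V/def2-TZVP//B3LYP-D3(BJ)/def2-SVP in the gas phase, in electronic energy, above the separated molecules. The blind forecast of 18.0 kcal/mol for the barrier in electronic energy above the separated molecules at ωB97M-V/def2-TZVP//B3LYP-D3(BJ)/def2-SVP in the gas phase was 6.4 kcal/mol too low.

That figure is bare electronic energy, and other kinds of energy can be quoted for the same saddle point. Zero-point energy is the vibrational energy a molecule keeps even at absolute zero. With that term included, the calculation reaches a barrier of 24.0 kcal/mol at ωB97M-V/def2-TZVP//B3LYP-D3(BJ)/def2-SVP in the gas phase, in electronic energy with zero-point energy, above the separated molecules. Enthalpy brings a barrier of 24.1 kcal/mol at ωB97M-V/def2-TZVP//B3LYP-D3(BJ)/def2-SVP in the gas phase, in enthalpy, above the separated molecules. The move to free energy brings a barrier of 35.2 kcal/mol at ωB97M-V/def2-TZVP//B3LYP-D3(BJ)/def2-SVP in the gas phase, in free energy (harmonic, 1 atm), above the separated molecules. A change of standard state gives a barrier of 33.3 kcal/mol at ωB97M-V/def2-TZVP//B3LYP-D3(BJ)/def2-SVP in the gas phase, in free energy (harmonic, 1 M), above the separated molecules. Back at the first standard state, the treatment of the low modes gives a barrier of 37.0 kcal/mol at ωB97M-V/def2-TZVP//B3LYP-D3(BJ)/def2-SVP in the gas phase, in free energy (low modes after Grimme, 1 atm), above the separated molecules. With both choices made, the figure is a barrier of 35.2 kcal/mol at ωB97M-V/def2-TZVP//B3LYP-D3(BJ)/def2-SVP in the gas phase, in free energy (low modes after Grimme, 1 M), above the separated molecules.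

Next, keep the geometries and change the method. The barrier in electronic energy above the separated molecules in the gas phase, always with the saddle point and the minima on both sides as optimised at B3LYP-D3(BJ)/def2-SVP, comes to 12.8 kcal/mol at B3LYP-D3(BJ)/def2-SVP, 15.6 kcal/mol at B3LYP/6-31G(d), 14.1 kcal/mol at B3LYP-D3(BJ)/def2-TZVP, 17.5 kcal/mol at PBE0-D3(BJ)/def2-TZVP and 24.4 kcal/mol at ωB97M-V/def2-TZVP. Each of these can be held against the level that made the geometries. First, set against B3LYP-D3(BJ)/def2-SVP, B3LYP/6-31G(d)//B3LYP-D3(BJ)/def2-SVP raises the barrier, counted from the separated molecules, by 2.8 kcal/mol; both barriers are in electronic energy in the gas phase. Next, set against B3LYP-D3(BJ)/def2-SVP, B3LYP-D3(BJ)/def2-TZVP//B3LYP-D3(BJ)/def2-SVP raises the barrier, counted from the separated molecules, by 1.3 kcal/mol; both barriers are in electronic energy in the gas phase. Finally, set against B3LYP-D3(BJ)/def2-SVP, PBE0-D3(BJ)/def2-TZVP//B3LYP-D3(BJ)/def2-SVP raises the barrier, counted from the separated molecules, by 4.7 kcal/mol; both barriers are in electronic energy in the gas phase.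

The step leads to `C[C@]1(Br)CO1` and `O=C(O)c1cc(F)cc(F)c1`. The path shows a reaction energy of -54.8 kcal/mol at ωB97M-V/def2-TZVP//B3LYP-D3(BJ)/def2-SVP in the gas phase, in electronic energy, between the minima at the two ends of the path. The same path has a reaction energy of -55.0 kcal/mol at B3LYP-D3(BJ)/def2-SVP in the gas phase, in electronic energy, between the minima at the two ends of the path. The two sides have a reaction energy of -51.3 kcal/mol at ωB97M-V/def2-TZVP//B3LYP-D3(BJ)/def2-SVP in the gas phase, in electronic energy, between the separate, relaxed molecules of the two sides. The blind forecast of -50.0 kcal/mol for the reaction energy in electronic energy between the separate, relaxed molecules of the two sides at ωB97M-V/def2-TZVP//B3LYP-D3(BJ)/def2-SVP in the gas phase was 1.3 kcal/mol too high, which counts as a hit.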